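In `CC(=O)N(C)[C:9](=[CH2:4])[CH-:3][N+:5]#[C:2]C>>CC(=O)N(C)[C:9]1=[CH:3][N:5]=[C:2](C)[CH2:4]1` the bond to be made is C2-C4, and the bonds to be reworked are C3-C9, C2-N5 and C9-C4. As drawn, from left to right, this step is a 1,5-electrocyclisation of a C-vinyl nitrile ylide.

What is the reactant? It is an open chain of five atoms, running C4, C9, C3, N5, C2, with a double bond between C4 and C9 and a triple bond between N5 and C2. The molecule is neutral overall and carries two formal charges: a negative one on C3 and a positive one on N5.

What sits at these atoms? One end of the chain is the methylene carbon C4, with two hydrogens. The other end is C2, which bears a methyl group. C9 bears the amide nitrogen, and that nitrogen carries a methyl group and an acetyl group. C3 bears one hydrogen, and N5 has the two chain atoms as its only neighbours.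

Does any atom leave its neighbours? As drawn, every link of the chain stays in place, and no hydrogen changes its atom. The acetyl and methyl groups stay untouched as well.

What is new in the product? C2-C4 forms between the two ends of the chain and closes a five-membered ring. C2-N5 drops from a triple to a double bond. C9-C4 drops to a single bond, leaving C4 as a ring methylene. C3-C9 rises to a double bond, and C9 keeps the amide nitrogen as its substituent on the ring. The product as drawn carries no formal charge.

Geometries from B3LYP-D3(BJ)/def2-SVP; on them electronic energies in the gas phase, barriers from the reactant at its lowest located minimum. The barrier of this step: 10.9 kcal/mol at M06-2X/def2-TZVP; 8.5 kcal/mol at ωB97M-V/def2-TZVP; the move, -2.4 kcal/mol. The class's own record, 39 steps computed alike: a median move of -2.8 kcal/mol, eight of ten from -3.2 kcal/mol to -2.6 kcal/mol: this step lies over the upper end of that span. The barrier at M06-2X/def2-TZVP with the class's median added came within 0.4 kcal/mol of the barrier at ωB97M-V/def2-TZVP in eight of ten or more of these steps: allow for as much on a next step of the class. For this step the sum is 8.1 kcal/mol and the barrier at ωB97M-V/def2-TZVP 8.5 kcal/mol: 0.4 kcal/mol apart, within the allowance; that allowance is the span's longer side: a step can lie beyond the nearer end of the span and within the allowance; taken as it is, the barrier at M06-2X/def2-TZVP misses that at ωB97M-V/def2-TZVP by 2.4 kcal/mol; this step is one of the 39 steps counted.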